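`CN(C)C(=O)c1ccc(-[n:3]2[n:6][n:7][c:4](C)[n:5]2)cc1`

Bonds first. Nothing has to be made here between atoms that start apart: the two bonds that have to break are C4-N7 and N3-N6. C4-N5 and N6-N7 stay in place and end up drawn as triple bonds, C4-N5 in the open chain and N6-N7 in the dinitrogen that leaves. Written out for the dimethylcarbamoyl member, the step is `CN(C)C(=O)c1ccc(-[n:3]2[n:6][n:7][c:4](C)[n:5]2)cc1>>CN(C)C(=O)c1ccc([N-:3][N+:5]#[C:4]C)cc1.[N:7]#[N:6]`.

All four members start from the same kind of ring, drawn with five atoms, four of them nitrogen and one carbon. In that ring C4 carries a methyl group and N3 carries a benzene ring. N5 keeps both of its neighbours, and the product chain runs C4, N5, N3, with the methyl group at one end and the benzene ring at the other. N5 is drawn with a positive charge and N3 with a negative one.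

What differs sits on that benzene ring, on the carbon opposite the one bonded to N3. The varied group touches none of the atoms in the five-membered ring.

Sorting the members as drawn: `Cc1nnn(-c2ccc(C(=O)N(C)C)cc2)n1` has a carbonyl carbon attached at that position, the dimethylcarbamoyl group. The other three carry a second six-membered ring there: `Cc1nnn(-c2ccc(-c3ccccn3)cc2)n1` and `Cc1nnn(-c2ccc(-c3cccnc3)cc2)n1` a pyridine ring, `Cc1nnn(-c2ccc(-c3cccc(Cl)c3)cc2)n1` a benzene ring with a chlorine on it. In the 2-pyridyl member the ring nitrogen stands directly next to the linking carbon. In the 3-pyridyl member one carbon stands between them, and in the 3-chlorophenyl member the carbon bearing chlorine takes that same place.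

Open questions: how high is the climb to break C4-N7 and N3-N6, does it shift with the group, and what else shifts along with it?

One convention for everything below: what follows is electronic energy at ωB97M-V/def2-TZVP on geometries from B3LYP-D3(BJ)/def2-SVP in the gas phase wherever nothing else is named, with each barrier counted from the minimum at the reactant end of the path.

Taking the barriers, in rising order of the barrier in electronic energy above the minimum at the reactant end of the path at ωB97M-V/def2-TZVP//B3LYP-D3(BJ)/def2-SVP in the gas phase: the dimethylcarbamoyl member, 46.1 kcal/mol, and the 3-chlorophenyl member, 46.5 kcal/mol, and the 3-pyridyl member, 46.5 kcal/mol, and the 2-pyridyl member, 46.7 kcal/mol, about the same. That spread comes out as a range of 0.6 kcal/mol between the lowest and the highest value of the barrier in electronic energy above the minimum at the reactant end of the path at ωB97M-V/def2-TZVP//B3LYP-D3(BJ)/def2-SVP in the gas phase in the series. Alongside it stands a range of 0.3 kcal/mol between the lowest and the highest value of the barrier in electronic energy above the minimum at the reactant end of the path at B3LYP-D3(BJ)/def2-SVP in the gas phase in the series.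

Now one other quantity at a time. How much energy does each member take up overall in going from the ring to the chain plus dinitrogen? For the reaction energy, in rising order of the reaction energy in electronic energy between the minima at the two ends of the path at ωB97M-V/def2-TZVP//B3LYP-D3(BJ)/def2-SVP in the gas phase: the dimethylcarbamoyl member, 19.3 kcal/mol, and the 3-chlorophenyl member, 19.9 kcal/mol, and the 3-pyridyl member, 19.9 kcal/mol, and the 2-pyridyl member, 20.0 kcal/mol, about the same.

Next stop is the saddle point itself. Bond orders are Wiberg bond orders in the IAO basis, at B3LYP-D3(BJ)/def2-SVP. How far have C4-N7 and N3-N6 got by then? For the first pair of members, the two breaking bonds have made 68% of their change in bond order on average at the transition state of the dimethylcarbamoyl member, and the two breaking bonds have made 68% of their change in bond order on average at the transition state of the 2-pyridyl member. For the other two, the two breaking bonds have made 68% of their change in bond order on average at the transition state of the 3-chlorophenyl member, and the two breaking bonds have made 68% of their change in bond order on average at the transition state of the 3-pyridyl member.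

Distances next, for the same two bonds. The optimised structures have lengths of 1.78 Å for C4-N7 and 2.20 Å for N3-N6 at the transition state of the 3-chlorophenyl member, along with lengths of 1.78 Å for C4-N7 and 2.19 Å for N3-N6 at the transition state of the 2-pyridyl member. The remaining pair has lengths of 1.78 Å for C4-N7 and 2.19 Å for N3-N6 at the transition state of the 3-pyridyl member and lengths of 1.78 Å for C4-N7 and 2.19 Å for N3-N6 at the transition state of the dimethylcarbamoyl member.

How evenly do the two bonds change? The calculation finds a synchronicity of 0.88 at the transition state of the dimethylcarbamoyl member, beside a synchronicity of 0.88 at the transition state of the 3-chlorophenyl member. The pyridine pair comes with a synchronicity of 0.88 at the transition state of the 2-pyridyl member and a synchronicity of 0.88 at the transition state of the 3-pyridyl member.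

Where along the path does the saddle point sit? Here the transition state is late in all four members.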